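The substrate and the fluorobenzyl bromide are drawn in `[n:5]1cc(c(Cl)c(=O)n1-c1ccccc1)SC.c1cc(ccc1[CH2:7][Br:6])F>>c1(Cl)c(SC)c[n+:5]([CH2:7]c2ccc(cc2)F)n(-c2ccccc2)c1=O.[Br-:6]`. The substrate carries a six-membered ring with two adjacent nitrogens. N5 bears no substituent in the reactant. One neighbour of N5 is the ring nitrogen that bears the phenyl group; the other is a ring carbon that bears hydrogen, and the methylthio group stands on the ring carbon beyond it. The chlorine and the carbonyl group lie on the far side of the ring. In the bromide, C7 is a methylene carbon that carries Br6 and the fluorophenyl ring. In the product, N5 has a formal positive charge and is bonded to C7, while Br6 stands alone as bromide. N5-C7 forms and C7-Br6 breaks. As drawn, the step is an SN2 attack on an alkyl halide by the ring nitrogen of a pyridine-type heteroarene.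

How high is the barrier of this step, and how far does its number depend on what is counted and from where? For the numbers that answer this, counting starts at the separate molecules, in gas-phase electronic energy, where nothing else is named. OrbMol v2 (a neural network potential) provided energies and structures. This step has a barrier of 31.1 kcal/mol above the isolated molecules, in electronic energy. The barrier is that of a single initial conformer.

What happens when thermal terms enter? Next comes a barrier of 45.3 kcal/mol above the isolated molecules, in free energy (Grimme's treatment of low modes, 298 K, 1 atm). The treatment of low modes after Grimme gives each vibration an entropy between that of a harmonic oscillator and that of a free rotor, closer to the rotor the softer the vibration, while zero-point energy and enthalpy stay harmonic. For this saddle point, free energy in place of electronic energy raises the barrier from the separated molecules by 14.2 kcal/mol.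

How does the number stand once the zero is moved away from the separated molecules? The same saddle point carries a barrier of 39.0 kcal/mol above the partners' complex, in electronic energy. In this case, counting from the complex of the two partners instead of the isolated molecules puts 7.9 kcal/mol on the electronic barrier. Beside it the calculation places a barrier of 39.8 kcal/mol above the two partners' complex, in free energy. The potential imitates ωB97M-V in def2-TZVPD.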